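`O=[c:3]1[o:8][c:1](-c2ccc(-c3ccncc3)cc2)[n:6][s:4]1`

An aryl group sits on C1: a phenyl ring that carries a pyridine ring at the para position, joined through the pyridine carbon opposite the nitrogen. C3 bears an exocyclic carbonyl oxygen, and its ring neighbours are S4 and O8. The reaction as drawn is `O=[c:3]1[o:8][c:1](-c2ccc(-c3ccncc3)cc2)[n:6][s:4]1>>O=[C:3]=[O:8].c1cc(-c2ccc([C:1]#[N+:6][S-:4])cc2)ccn1`. The step drawn here, read from left to right, is a loss of carbon dioxide from a 1,3,4-oxathiazol-2-one to a nitrile sulfide.

What does the reactant's ring contain? It has five members: two carbons, one oxygen, one nitrogen and one sulfur. Going round it, O8 links C1 to C3, S4 links C3 to N6, and N6 closes the ring back to C1. The aryl group is the only substituent on C1, and the carbonyl oxygen is the only one on C3. Neither the nitrogen nor the sulfur bears a substituent.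

Which bonds break? C1-O8 breaks and S4-C3 breaks, both in the same step. These are two separate bonds of the ring, so the ring opens and comes apart into two molecules. The nitrogen-sulfur bond stays intact, and it ends up in the larger fragment.

What is new in the products? C3-O8 rises to a double bond, and C3 now bears two doubly bonded oxygens and nothing else. C1-N6 rises to a triple bond, and C1 keeps the aryl group as its only other partner. N6 carries a formal positive charge, and S4 is a terminal atom with a formal negative charge.

Electronic energies in the gas phase, barriers from the reactant at its lowest located minimum; both levels on geometries from B3LYP-D3(BJ)/def2-SVP. +1.2 kcal/mol: by so much this step's barrier moves from M06-2X/def2-TZVP, 40.7 kcal/mol, to ωB97M-V/def2-TZVP, 41.9 kcal/mol. Of its class 170 steps are computed alike: for them that move has a median of +1.1 kcal/mol, and eight of ten lie between +0.7 kcal/mol and +1.2 kcal/mol: this step lies at the upper edge of that span. For a next step of this class computed alike: add the class's median to the barrier at M06-2X/def2-TZVP and allow for 0.4 kcal/mol: in eight of ten or more of these steps the sum lay that near the barrier at ωB97M-V/def2-TZVP. On this step itself 40.7 kcal/mol with the median added gives 41.8 kcal/mol, 0.1 kcal/mol from the 41.9 kcal/mol at ωB97M-V/def2-TZVP: within that allowance; without the median added the miss is 1.2 kcal/mol; this step is one of the 170 steps counted.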